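`C[C:6](=O)[N:1](C)[CH:4]=O`

Which bonds have to be made and broken among N1, C4, C6 and H4 in `C[C:6](=O)[N:1](C)[CH:4]=O>>C[N:1]=[C:4]=O.C[CH:6]=O`? Sorted by what happens to the bonds, this step stands with steps that start from one molecule, from two public data sets, recomputed at one level, in which likewise a carbon-hydrogen bond forms, a carbon-hydrogen bond breaks, a carbon-nitrogen bond breaks and a carbon-nitrogen single bond becomes a double bond. Membership goes by the changing bonds and by which of them share an atom, not by what else the molecule bears; the largest member has 10 non-hydrogen atoms.

What is the starting molecule? It is an imide, a neutral open chain with two acyl groups on one nitrogen. N1 carries three carbon substituents: a methyl group, the acetyl carbon C6 and the formyl carbon C4.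

What sits at the two carbons? C4 carries a doubly bonded oxygen and the formyl hydrogen H4, and its third bond is to N1. C6 carries a doubly bonded oxygen and a methyl group, and its third bond is also to N1. H4 and C6 are not bonded to each other as drawn.

Which bonds change? Two bonds break and one forms. C4-H4 breaks and C6-H4 forms, which gives H4 a new carbon partner. N1-C6 breaks, and N1-C4 rises to a double bond.

How are the reacting atoms arranged at the saddle point? There H4, C4, N1 and C6 form a ring of four atoms.

What is new in the products? One molecule has become two. In methyl isocyanate, C4 has lost its hydrogen and bears two double bonds, one to N1 and one to oxygen. In acetaldehyde, C6 bears the former H4 where N1 stood in the imide.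

B3LYP-D3(BJ)/def2-SVP for energies, geometries and harmonic frequencies alike, an ideal gas at 298.15 K and 1 atm; in this class one molecule passes through the saddle point, and barriers count from the minimum at the reactant end of the path. To the electronic barrier are added the changes in zero-point energy and thermal enthalpy and the entropy term, which is minus the temperature times the change in entropy. In electronic energy the barrier is 70.8 kcal/mol, in free energy 65.8 kcal/mol: this step's correction comes to -5.0 kcal/mol. A lone molecule gives up neither its translation nor much of its rotation on the way up, so the entropy term stays small: -1.0 kcal/mol. In the 83 steps counted for this class the median correction is -3.5 kcal/mol, four in five from -5.1 kcal/mol to -2.4 kcal/mol; this step's correction lies inside that range. With 3.5 kcal/mol taken off, the electronic barrier met the barrier in free energy within 1.6 kcal/mol in at least four of five counted steps; the same serves for a further step of the class. Applied here the rule yields 67.3 kcal/mol, the calculation 65.8 kcal/mol; that leaves 1.5 kcal/mol, which is inside the margin.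

How often such an estimate holds was counted on some computed cases of the class; for further cases it may hold less often.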